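Which groups sit at the reacting atoms of `C[CH2:8][OH:3].C[C:6](CC(F)(F)F)=[O:9]>>C[CH:8]=[O:3].C[C@H:6](CC(F)(F)F)[OH:9]`? In ethanol, `C[CH2:8][OH:3]`, C8 carries a methyl group, H8, one further hydrogen and the hydroxyl oxygen O3, and O3 carries H3. In the ketone `C[C:6](=[O:9])CC(F)(F)F`, the carbonyl carbon C6 carries a methyl group and a methylene group, that methylene group carries the trifluoromethyl group, and O9 is the carbonyl oxygen.

The step drawn here, read from left to right, is an uncatalysed transfer of two hydrogens from an alcohol to a carbonyl group.

Which bonds change between the named atoms? Two bonds break and two form. H8 passes from C8 to C6: H8-C8 breaks and H8-C6 forms. H3 passes from O3 to O9: O3-H3 breaks and H3-O9 forms.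

What becomes of the two carbon-oxygen bonds? C8-O3 rises to a double bond, and the product on that side is acetaldehyde, `C[CH:8]=[O:3]`. C6-O9 drops to a single bond, and O9 carries the former H3 in the product alcohol, `C[C@@H](O)CC(F)(F)F`.

What stands at C6 in that alcohol? C6 carries the former H8, O9, the methyl group and the methylene group, and the drawing gives this stereocentre one configuration.

A barrier is counted from the separated molecules; barriers are told in electronic energy, at B3LYP-D3(BJ)/def2-SVP; a solvent model enters by single points alone, on the geometries optimised in the gas phase. The barrier of this step is 22.2 kcal/mol in a conductor-like polarizable continuum model of acetonitrile, 21.5 kcal/mol in the SMD (solvation model based on density) continuum model of acetonitrile: the change of model shifts the barrier by -0.7 kcal/mol. With 249 steps of this class counted, the shift of the barrier has -0.8 kcal/mol as its median and -1.0 kcal/mol to -0.5 kcal/mol as the span of eight in ten; this step belongs to those counted and lies within that span. For a further step that belongs to this class, the estimate of the barrier in the SMD model of acetonitrile is the value in the conductor-like model of acetonitrile less 0.8 kcal/mol, plus or minus 0.3 kcal/mol, the farthest that the span runs from its median; that margin is on the change of model alone. This step's barrier by the rule is 22.2 kcal/mol less 0.8 kcal/mol, which is 21.4 kcal/mol; the calculation in the SMD model of acetonitrile gives 21.5 kcal/mol, a distance of 0.1 kcal/mol, inside the margin; the barrier in the conductor-like model of acetonitrile, left as it is, lies 0.7 kcal/mol from the value computed in the SMD model of acetonitrile. On the same geometries the more reliable ωB97M-V/def2-TZVP puts this step's gas-phase barrier 9.2 kcal/mol higher than B3LYP-D3(BJ)/def2-SVP does.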